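The forecaster thought of direction as soon as it saw the two structures. The step as drawn is `[H]/[N:2]=[N:7]\OC.C[CH:6](C)[CH3:1]>>C[C:6](C)=[CH2:1].CO[NH:7][NH2:2]`. Partner A is `C[CH:6](C)[CH3:1]`, which bears C1, H6, C6 and H1, and partner B is `[H]/[N:2]=[N:7]\OC`, which bears N2 and N7. On the drawing, C6-H6 and C1-H1 break, H6-N7 and H1-N2 form, C6-C1 rises to a double bond and N7-N2 drops to a single bond. H6 and H1 leave neighbouring carbons of partner A for the two nitrogens of partner B. The six atoms C6, H6, N7, N2, H1 and C1 make up the ring of the transition state.

The forecaster reasoned that the reverse reaction should run strongly downhill. It argued that two strong carbon-hydrogen bonds would form there at the expense of two weak nitrogen-hydrogen bonds. The forecaster concluded that the step as drawn should be markedly endothermic. It reasoned that the transition state should then lie late, with both carbon-hydrogen bonds stretched far and the nitrogen-hydrogen bonds fairly well formed. The forecaster reasoned that the barrier from the complex should equal the barrier of the reverse reaction plus that reaction energy. The forecaster argued that C6-H6 should loosen more easily than C1-H1 because it is a tertiary bond and C1-H1 a primary one. The forecaster thought that the lone pair on N7 should make that nitrogen a good hydrogen acceptor. It expected C6-H6 to be the longer bond at the transition state and C1-H1 to trail it slightly.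

Now the calculation. What follows is electronic energy at ωB97M-V/def2-TZVP on geometries from B3LYP-D3(BJ)/def2-SVP in the gas phase wherever nothing else is named, with each barrier counted from the complex of the two partners. The path runs in one stage, with a single imaginary frequency of 1661i cm-1. On the geometries optimised at B3LYP-D3(BJ)/def2-SVP, the saddle point's and those of the minima on both sides, the barrier in electronic energy above the complex of the two partners in the gas phase comes to 50.6 kcal/mol at B3LYP-D3(BJ)/def2-SVP, 57.7 kcal/mol at M06-2X/def2-TZVP and 59.6 kcal/mol at ωB97M-V/def2-TZVP. The blind forecast of 52.0 kcal/mol for the barrier in electronic energy above the complex of the two partners at ωB97M-V/def2-TZVP//B3LYP-D3(BJ)/def2-SVP in the gas phase was 7.6 kcal/mol too low. The whole step comes to a reaction energy of 15.0 kcal/mol in electronic energy between the minima at the two ends of the path at ωB97M-V/def2-TZVP//B3LYP-D3(BJ)/def2-SVP in the gas phase.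

Next, the bonds that break. The optimised structures have C6-H6 at 1.10 Å at the reactant end of the path and C6-H6 at 1.43 Å at the transition state. The forecast of 1.50 Å for C6-H6 was 0.07 Å too long, which counts as a hit. On the methyl carbon, the calculation has C1-H1 at 1.10 Å at the reactant end of the path and C1-H1 at 1.37 Å at the transition state. The forecast of 1.40 Å for C1-H1 was 0.03 Å too long, which counts as a hit. C6-H6 at the transition state, 1.43 Å, is longer than C1-H1, 1.37 Å. On the nitrogen side, the hydrogens arrive with H6-N7 at 1.23 Å at the transition state and H1-N2 at 1.28 Å. Those two bonds settle at H6-N7 at 1.02 Å at the product end of the path and H1-N2 at 1.03 Å.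

Lengths alone leave open how much bonding remains at each position, and bond orders address that. The bond orders are of Wiberg's kind, in the IAO basis and the charges are IAO charges, at B3LYP-D3(BJ)/def2-SVP. The two breaking bonds hold a C6-H6 bond order of 0.35 at the transition state and a C1-H1 bond order of 0.45. The two new bonds to nitrogen carry an H6-N7 bond order of 0.56 and an H1-N2 bond order of 0.48. Between the heavy atoms, the calculation has a C6-C1 bond order of 1.32 and an N7-N2 bond order of 1.34. On charge, partner A has given up 0.25 e of charge at the transition state, and partner B has taken up 0.25 e of charge at the transition state. At the transition state, C6-H6 and H6-N7 are about equally far along. On average the four forming and breaking bonds stand at 58% of their change in bond order at the transition state, with a synchronicity of 0.94 at the transition state. The blind forecast that the transition state would be late does not hold: this is a central transition state.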